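Look first at what hangs on each reacting atom. In `O=S(=O)(c1ccccc1)[CH:8]=[N+:2]=[N-:7]` the phenylsulfonyl group sits directly on C8, the carbon end of the diazo unit, and C8 keeps one hydrogen; N2 stands in the middle and N7 is the bare nitrogen end. In `c1coc([C:4]#[CH:9])n1` the oxazolyl ring sits on C4 of the triple bond, and C9 carries only its hydrogen. The two ends of the diazo unit have to bond to the two alkyne carbons, and a five-membered ring closes.

There are two ways to lay the alkyne across the diazo unit. On the substituted carbon at nitrogen path, C8-C9 and N7-C4 form, and the product is `O=S(=O)(c1ccccc1)[C@H:8]1[CH:9]=[C:4](c2ncco2)[N:7]=[N:2]1`: the sulfonyl group stays on C8 and the oxazolyl ring ends up on the ring carbon bonded to N7. On the substituted carbon at carbon path, C8-C4 and N7-C9 form, and the product is `O=S(=O)(c1ccccc1)[C@@H:8]1[N:2]=[N:7][CH:9]=[C:4]1c1ncco1`: the oxazolyl-bearing C4 is now bonded directly to the sulfonyl-bearing C8, on neighbouring ring atoms. In both, C8-N2 drops to a single bond and C4-C9 drops to a double bond.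

The forecaster reasoned that the sulfonyl group would encumber C8 and make it less nucleophilic. It thought that the oxazolyl ring would polarize the triple bond and concentrate the accessible orbital lobe on C9. The forecaster argued that a bond from C8 to C9 would go to the larger lobe and would keep the two large groups on non-adjacent ring atoms. A bond from C8 to C4 should go to the smaller lobe and should force both groups onto adjacent ring atoms. The forecaster expected that this would cost overlap and room, and that the substituted carbon at nitrogen path would have the lower barrier. It guessed a figure for the gap as well.

Unless something else is named, an energy here is an electronic energy at ωB97M-V/def2-TZVP on geometries from B3LYP-D3(BJ)/def2-SVP in the gas phase, and a barrier is counted from the separated molecules. The blind forecast that the substituted carbon at nitrogen path would have the lower barrier does not hold: the barrier in electronic energy above the separated molecules at ωB97M-V/def2-TZVP//B3LYP-D3(BJ)/def2-SVP in the gas phase on the substituted carbon at nitrogen path, 15.3 kcal/mol, is higher than that on the substituted carbon at carbon path, 13.5 kcal/mol. On the width of the gap, the blind forecast of 2.5 kcal/mol for the gap by which the substituted carbon at nitrogen path would lie below the other, both barriers taken in electronic energy above the separated molecules at ωB97M-V/def2-TZVP//B3LYP-D3(BJ)/def2-SVP in the gas phase, came out 4.3 kcal/mol too large.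

Now to the two saddle points, each with a ring of five reacting atoms. By bond order is meant the Wiberg bond order in the IAO basis, at B3LYP-D3(BJ)/def2-SVP. The optimised structure on the route that joins C8 to C9 has 2.14 Å for C8-C9 and 2.51 Å for N7-C4 at the transition state of the substituted carbon at nitrogen path. At the transition state of the substituted carbon at nitrogen path, C8-C9 is further along than N7-C4. The two forming bonds have made 25% of their change in bond order on average at the transition state of the substituted carbon at nitrogen path, and the calculation gives a synchronicity of 0.69 at the transition state of the substituted carbon at nitrogen path.

The route that joins C8 to C4 has 2.23 Å for C8-C4 and 2.27 Å for N7-C9 at the transition state of the substituted carbon at carbon path. The two forming bonds have made 27% of their change in bond order on average, and alongside that stands a synchronicity of 0.90 at the transition state of the substituted carbon at carbon path.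

Setting the two routes side by side, the barrier in electronic energy above the separated molecules at ωB97M-V/def2-TZVP//B3LYP-D3(BJ)/def2-SVP in the gas phase of the substituted carbon at nitrogen path lies 1.8 kcal/mol above that of the substituted carbon at carbon path. The substituted carbon at carbon path is favoured over the substituted carbon at nitrogen path, of the paths computed.

What differs at the saddle points themselves? Take the balance between the two new bonds: the synchronicity at the transition state of the substituted carbon at carbon path, 0.90, is larger than that at the transition state of the substituted carbon at nitrogen path, 0.69. On the overall progress of those bonds, the mean share of their change in bond order that the two forming bonds have made at the transition state of the substituted carbon at carbon path, 27%, and that at the transition state of the substituted carbon at nitrogen path, 25%, are about the same. The transition state is early in both paths.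

The ring products come next: the reaction energy in electronic energy between the separate, relaxed molecules of the two sides at ωB97M-V/def2-TZVP//B3LYP-D3(BJ)/def2-SVP in the gas phase on the substituted carbon at carbon path, -58.7 kcal/mol, and that on the substituted carbon at nitrogen path, -58.4 kcal/mol, are about the same. Last comes the pair of barriers from the geometry method itself: the barrier in electronic energy above the separated molecules at B3LYP-D3(BJ)/def2-SVP in the gas phase on the substituted carbon at carbon path, 7.4 kcal/mol, and that on the substituted carbon at nitrogen path, 8.3 kcal/mol, are about the same.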